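`C[C@H:5]1[CH:1]=[C:2](c2ccc(Cl)cc2)[CH2:3][S:8]1(=O)=O`

Two bonds have to break, C5-S8 and C3-S8, and both end at the same atom, S8. Three further bonds change their order: C5-C1 rises to a double bond, C2-C3 rises to a double bond, and C1-C2 drops to a single bond. The starting ring has five members, one of them a sulfur atom. In `C[C@H:5]1[CH:1]=[C:2](c2ccc(Cl)cc2)[CH2:3][S:8]1(=O)=O`, S8 carries two oxygen atoms, C2 carries a para-chlorophenyl group, and C1 and C2 share the double bond of the ring. C5 is bonded to C1 and bears a methyl group and one hydrogen, whereas C3 is bonded to C2 and bears two hydrogens. The two carbon-sulfur bonds are therefore different bonds, at different carbons. The products are sulfur dioxide, `O=S=O`, and a diene with the chain C3, C2, C1, C5, in which C3 is the methylene end, C2 holds the aryl group and C5 holds the methyl group.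

The list of changing bonds is the same on both paths, and the paths go by the name of the new double bond C5-C1. On the Z-alkene path, `C[C@H:5]1[CH:1]=[C:2](c2ccc(Cl)cc2)[CH2:3][S:8]1(=O)=O>>C/[CH:5]=[CH:1]\[C:2](c1ccc(Cl)cc1)=[CH2:3].O=[S:8]=O`, the methyl group and C2 stand on the same side of that double bond. On the E-alkene path, `C[C@@H:5]1[CH:1]=[C:2](c2ccc(Cl)cc2)[CH2:3][S:8]1(=O)=O>>C/[CH:5]=[CH:1]/[C:2](c1ccc(Cl)cc1)=[CH2:3].O=[S:8]=O`, they stand on opposite sides. The reactant is drawn with opposite handedness at C5 on the two paths, and the two forms are mirror images, but the hand drawn is arbitrary: either enantiomer can take either path.

Several things are open. How far has each carbon-sulfur bond come at each transition state? Do the two bonds go at one pace? How high is each barrier? And in which quantities do the two transition states differ?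

Two measures serve for the structures: by bond order is meant the Wiberg bond order in the IAO basis, by charge the IAO charge, at B3LYP-D3(BJ)/def2-SVP. Each path has its transition state, and the transition state is central in both paths. Take the Z-alkene path, and ask which of the two carbon-sulfur bonds has come further. In the calculation, at the Z-alkene transition state, C3-S8 is less advanced than C5-S8, and C3-S8 stands at 44% of its change in bond order at the Z-alkene transition state. The E-alkene path breaks the same two bonds at the same two carbons, and the same question applies to it. At the E-alkene transition state, C3-S8 is less advanced than C5-S8, and C3-S8 stands at 37% of its change in bond order at the E-alkene transition state.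

Now the heights of the two transition states. For the energies, the level is ωB97M-V/def2-TZVP//B3LYP-D3(BJ)/def2-SVP in the gas phase and the energies are given in electronic energy, unless something else is named; a barrier is counted from the reactant at its lowest located minimum. Placing both transition states on one scale, the calculation finds that from the Z-alkene path to the E-alkene path the barrier in electronic energy above the reactant at its lowest located minimum at ωB97M-V/def2-TZVP//B3LYP-D3(BJ)/def2-SVP in the gas phase goes down by 5.9 kcal/mol, from 38.3 kcal/mol to 32.4 kcal/mol. With these two barriers, the E-alkene path is favoured over the Z-alkene path, of the paths computed.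

In what do the two transition states differ? Start with what they share: the two paths are about the same in the share of its change in bond order that C5-S8 has made, the charge on C5 and the charge on C3, all at the transition state. Next comes the bond at the methylene carbon: the share of its change in bond order that C3-S8 has made at the E-alkene transition state, 37%, is smaller than that at the Z-alkene transition state, 44%. Then the atom that leaves with both oxygens, S8: the charge on S8 at the Z-alkene transition state, 1.49 e, is more negative than that at the E-alkene transition state, 1.52 e.

Now the end points of the two paths. The two dienes differ only in the arrangement at the double bond C5-C1, and `O=S=O` is common to both. The reaction energy in electronic energy between the separate, relaxed molecules of the two sides at ωB97M-V/def2-TZVP//B3LYP-D3(BJ)/def2-SVP in the gas phase on the Z-alkene path, 20.5 kcal/mol, is higher than that on the E-alkene path, 18.1 kcal/mol.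

What does the comparison of barriers look like at the level used for the geometries? The barrier in electronic energy above the reactant at its lowest located minimum at B3LYP-D3(BJ)/def2-SVP in the gas phase on the E-alkene path, 19.3 kcal/mol, is lower than that on the Z-alkene path, 23.8 kcal/mol.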